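Take the step as drawn: `CC(C)C/[CH:2]=[CH:7]\[CH2:3][B:9](C)C>>CC(C)C[C@H:2]([B:9](C)C)[CH:7]=[CH2:3]`. On the left, boron carries two methyl groups and sits on C3, a methylene end. C3 is bonded to C7, and a cis double bond joins C7 to C2, which bears the isobutyl chain. On the right, boron sits on C2, and C7 and C3 make up a vinyl group. B9-C2 forms and B9-C3 breaks; C3-C7 rises to a double bond and C7-C2 drops to a single bond. The step drawn here, read from left to right, is a 1,3-borotropic shift of an allylboron compound.

What should these changes cost? The forecaster reasoned that the shift would trade an internal alkene for a terminal vinyl group at some cost in stability. It reasoned that the cis geometry of the starting alkene would narrow that gap. A secondary carbon-boron bond was thought to be slightly weaker than a primary one. The forecaster concluded that the product should lie above the reactant. For the barrier, the forecaster pictured a cyclic transition state, with the empty p orbital on boron meeting the alkene. It reasoned that electron-deficient boron would migrate with ease. It expected the branching at C2 to destabilize the forming bond slightly.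

Which energy is being quoted must be settled before any figure can be trusted. Here, what follows is electronic energy at ωB97M-V/def2-TZVP on geometries from B3LYP-D3(BJ)/def2-SVP in the gas phase wherever nothing else is named, with each barrier counted from the reactant at its lowest located minimum. How high, then, is the saddle point? The step faces a barrier in electronic energy above the reactant at its lowest located minimum at ωB97M-V/def2-TZVP//B3LYP-D3(BJ)/def2-SVP in the gas phase that comes to 14.4 kcal/mol. The blind forecast of 13.0 kcal/mol for the barrier in electronic energy above the reactant at its lowest located minimum at ωB97M-V/def2-TZVP//B3LYP-D3(BJ)/def2-SVP in the gas phase was 1.4 kcal/mol too low, which counts as a hit.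

Is that bare figure the whole answer? Zero-point energy brings it to a barrier in electronic energy with zero-point energy above the reactant at its lowest located minimum at ωB97M-V/def2-TZVP//B3LYP-D3(BJ)/def2-SVP in the gas phase that comes to 15.3 kcal/mol. The next quantity is the heat taken up at constant pressure in passing from the reactant to the saddle point. The calculation has a barrier in enthalpy above the reactant at its lowest located minimum at ωB97M-V/def2-TZVP//B3LYP-D3(BJ)/def2-SVP in the gas phase that comes to 14.3 kcal/mol. What does free energy say? It yields a barrier in free energy (harmonic, 1 atm) above the reactant at its lowest located minimum at ωB97M-V/def2-TZVP//B3LYP-D3(BJ)/def2-SVP in the gas phase that comes to 18.4 kcal/mol. With the low modes treated after Grimme, the figure is a barrier in free energy (low modes after Grimme, 1 atm) above the reactant at its lowest located minimum at ωB97M-V/def2-TZVP//B3LYP-D3(BJ)/def2-SVP in the gas phase that comes to 16.9 kcal/mol. Does the standard state matter? The two treatments give a barrier in free energy (harmonic, 1 M) above the reactant at its lowest located minimum at ωB97M-V/def2-TZVP//B3LYP-D3(BJ)/def2-SVP in the gas phase that comes to 18.4 kcal/mol and a barrier in free energy (low modes after Grimme, 1 M) above the reactant at its lowest located minimum at ωB97M-V/def2-TZVP//B3LYP-D3(BJ)/def2-SVP in the gas phase that comes to 16.9 kcal/mol.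

From where is the count made? So far it starts at the reactant's lowest minimum. The path has its own end point as well, and that zero carries a barrier in electronic energy above the minimum at the reactant end of the path at ωB97M-V/def2-TZVP//B3LYP-D3(BJ)/def2-SVP in the gas phase that comes to 14.4 kcal/mol.

Where does the step lead? The step has a reaction energy in electronic energy between the minima at the two ends of the path at ωB97M-V/def2-TZVP//B3LYP-D3(BJ)/def2-SVP in the gas phase that comes to 4.1 kcal/mol. The optimisation level shows a reaction energy in electronic energy between the minima at the two ends of the path at B3LYP-D3(BJ)/def2-SVP in the gas phase that comes to 4.6 kcal/mol. The two sides also have a reaction energy in electronic energy between the separate, relaxed molecules of the two sides at ωB97M-V/def2-TZVP//B3LYP-D3(BJ)/def2-SVP in the gas phase that comes to 2.2 kcal/mol. The blind forecast of 2.0 kcal/mol for the reaction energy in electronic energy between the separate, relaxed molecules of the two sides at ωB97M-V/def2-TZVP//B3LYP-D3(BJ)/def2-SVP in the gas phase was 0.2 kcal/mol too low, which counts as a hit.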